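`CC(=O)[C:3]1=[CH:7][CH2:4][O:5][S@@:6](=O)[CH2:9]1>>CC(=O)[C:3]([CH:7]=[CH2:4])=[CH2:9].O=[S:6]=[O:5]`

`O=[S@@:6]1[CH2:9][CH:3]=[CH:7][CH2:4][O:5]1>>O=[S:6]=[O:5].[CH2:9]=[CH:3][CH:7]=[CH2:4]`

Read from left to right, both reactions drawn here are of one class: each is a retro-hetero-Diels-Alder loss of sulfur dioxide from a sultine to a diene.

The single change: the acetyl member carries an acetyl group on C3 where the hydrogen member carries a hydrogen atom. The rest of the two reactants is drawn alike. Each is a six-membered ring running C3, C7, C4, O5, S6, C9 and back to C3, with a double bond between C3 and C7, and S6 also bears a further oxygen atom through a double bond. The acetyl group stands outside the ring, joined to C3 through its carbonyl carbon.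

In both members two bonds break, C9-S6 and C4-O5, and the ring opens into two molecules. No new bond joins atoms that were apart in the reactant. C9-C3 rises to a double bond, C7-C4 rises to a double bond, C3-C7 drops to a single bond, and O5-S6 rises to a double bond. C3 keeps all its bonded neighbours. It is directly bonded to C9, an atom of the breaking bond C9-S6, and it lies two bonds from C4.

The products are sulfur dioxide, made of S6, O5 and the further oxygen, and a diene with the chain C9, C3, C7, C4 and methylene ends at C9 and C4. In the hydrogen member this diene is butadiene; in the acetyl member it bears the acetyl group on C3.

At 1.0 kcal/mol or less a gap counts as too close to call; a barrier means, for both members, the height above the reactant at its lowest located minimum; both levels use one set of geometries, optimised at B3LYP-D3(BJ)/def2-SVP; the barriers are given in electronic energy, in the gas phase. The members are compared by their exo transition states, and the endo ones are left out.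

The barriers at B3LYP-D3(BJ)/def2-SVP are 24.7 kcal/mol for the acetyl member and 21.2 kcal/mol for the hydrogen member; between the two lies a gap of 3.5 kcal/mol, the hydrogen member being the lower.

For the acetyl member the barrier at B3LYP-D3(BJ)/def2-TZVP is 19.8 kcal/mol, for the hydrogen member it is 17.1 kcal/mol: the two lie 2.7 kcal/mol apart, and the hydrogen member has the lower barrier.

The change from B3LYP-D3(BJ)/def2-SVP to B3LYP-D3(BJ)/def2-TZVP moves the acetyl member's barrier by -4.9 kcal/mol and the hydrogen member's by -4.1 kcal/mol: the gap (the hydrogen member's barrier less the acetyl member's) goes from -3.5 kcal/mol to -2.7 kcal/mol and so moves by 0.8 kcal/mol.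

Over 240 counted pairs, made of 221 reactions of this class, a single barrier moves by a median of 4.4 kcal/mol, the gap of a pair by a median of 0.3 kcal/mol, signs left aside; eight of ten gaps stay within 1.0 kcal/mol; of the 117 pairs whose gap is called at B3LYP-D3(BJ)/def2-SVP, the order at B3LYP-D3(BJ)/def2-TZVP is the same in 105, the reverse in none and too close to call in 12; this pair is among those counted.

Where a further pair of the class comes in, what the gap is at B3LYP-D3(BJ)/def2-SVP serves as the estimate at B3LYP-D3(BJ)/def2-TZVP, and eight of ten stay within 1.0 kcal/mol of that; a single barrier is another matter: its median move, 4.4 kcal/mol, is at least twice the gap's, 0.3 kcal/mol; these numbers leave aside how near either level comes to the truth.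

Worked on this pair: a move of 0.8 kcal/mol, within the allowance of 1.0 kcal/mol; the pair's order holds: the hydrogen member has the lower barrier at B3LYP-D3(BJ)/def2-SVP and at B3LYP-D3(BJ)/def2-TZVP.

How often such an estimate holds was counted on some computed cases of the class; for further cases it may hold less often.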